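`O=[C:5]([N:6]=[N+:8]=[N-:9])[CH2:7]Oc1ccccc1>>[N:9]#[N:8].O=[C:5]=[N:6][CH2:7]Oc1ccccc1`

`O=[C:5]([N:6]=[N+:8]=[N-:9])[CH2:7]Br>>[N:9]#[N:8].O=[C:5]=[N:6][CH2:7]Br`

Read from left to right, both reactions drawn here are of one class: each is a Curtius rearrangement.

The single change between the two structures is the group on C7: the phenoxy member carries a phenyl ring bound through an oxygen atom there, the bromo member a bromine atom. The rest of the two drawings is alike. Each reactant is an acyl azide, in which C5 is a carbonyl carbon bonded to the methylene carbon C7 and to N6, the inner nitrogen of the azide chain N6, N8, N9. In both the phenoxy member and the bromo member, C7-N6 forms, C7-C5 breaks and N6-N8 breaks. In the same step, C5-N6 rises to a double bond and N8-N9 rises to a triple bond. The changed group sits directly on C7, an atom that gains one bond and loses another, and it remains bonded there in the product. Each member gives two products. One is molecular nitrogen, made up of N8 and N9. The other is an isocyanate, with C5 doubly bonded to the oxygen atom and to N6, and with C7 as the carbon holding the phenoxy group or the bromine atom.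

The barriers are given in electronic energy, all of them at B3LYP-D3(BJ)/def2-SVP; which barrier is the lower is said only for gaps over 1.0 kcal/mol; for either member a barrier is the height above the reactant at its lowest located minimum; both media use one set of geometries, optimised in the gas phase.

The phenoxy member comes to a barrier of 36.0 kcal/mol in the gas phase, the bromo member to one of 37.3 kcal/mol; the phenoxy member's is the lower by 1.3 kcal/mol.

In a conductor-like polarizable continuum model of acetonitrile the barrier is 35.0 kcal/mol for the phenoxy member and 36.1 kcal/mol for the bromo member, a gap of 1.1 kcal/mol with the phenoxy member as the lower.

The phenoxy member's barrier moves by -1.0 kcal/mol from the gas phase to the conductor-like model of acetonitrile, the bromo member's by -1.2 kcal/mol: the gap (the bromo member's barrier less the phenoxy member's) goes from +1.3 kcal/mol to +1.1 kcal/mol and so moves by 0.2 kcal/mol.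

Over 238 counted pairs, made of 183 reactions of this class, the sizes of the moves have these medians: 1.4 kcal/mol for a barrier, 0.3 kcal/mol for a gap; for eight of ten gaps the move is 0.7 kcal/mol or less; of the 100 pairs whose gap is called in the gas phase, the order in the conductor-like model of acetonitrile is the same in 85, the reverse in none and too close to call in 15; the class's count takes in this pair too.

Turning to a further pair of the class, the gap in the conductor-like model of acetonitrile is estimated as the gap in the gas phase, plus or minus 0.7 kcal/mol in eight cases of ten; against a gap's 0.3 kcal/mol, a barrier's own median move is 1.4 kcal/mol: twice as much or more; how true the continuum model is lies outside these numbers.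

Worked on this pair: a move of 0.2 kcal/mol, within the allowance of 0.7 kcal/mol; and the order stands: the lower barrier is the phenoxy member's in the gas phase and in the conductor-like model of acetonitrile.

How often such an estimate holds was counted on some computed cases of the class; for further cases it may hold less often.

With the geometries unchanged, a better level, ωB97M-V/def2-TZVP, gives gas-phase barriers of 29.6 kcal/mol for the phenoxy member and 28.6 kcal/mol for the bromo member. By those values the two barriers are too close to rank. In acetonitrile, by the same solvent shifts as above, they become 28.6 kcal/mol for the phenoxy member and 27.4 kcal/mol for the bromo member, so there the bromo member has the lower barrier, the reverse of the order found above.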